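The ring of five atoms at the saddle point of this step, `COC(=O)[CH:8]=[N+:7]=[N-:6].COC(=O)C[C:4](C)=[CH2:9]>>COC(=O)C[C@:4]1(C)[N:6]=[N:7][C@H:8](C(=O)OC)[CH2:9]1`, holds C8, N7, N6, C4 and C9. As drawn, from left to right, this step is a 1,3-dipolar cycloaddition of a diazo compound to an alkene.

Read the structures atom by atom. C8 carries an ester group and one hydrogen, and N6 is the end nitrogen of the diazo unit. C4 carries a methyl group and a methylene arm with the second ester group, and C9 is the methylene end of the double bond. Two bonds form, C8-C9 and N6-C4. C9-C4 drops to a single bond, and so does C8-N7. The product, `COC(=O)C[C@@]1(C)C[C@@H](C(=O)OC)N=N1`, has a five-membered ring that holds both nitrogens.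

The saddle point and the minima on both sides were optimised at B3LYP-D3(BJ)/def2-SVP, and every other level is a single point on those geometries. How high is the climb to that saddle point? What does the number come to at the other levels, and by how much and which way does it differ from the geometry's own level?

For the energies, here the level is B3LYP-D3(BJ)/def2-SVP in the gas phase, energies are told in electronic energy and a barrier is measured from the separated molecules, save where something else is named. The calculation puts the step at an 11.6 kcal/mol barrier in electronic energy above the separated molecules at B3LYP-D3(BJ)/def2-SVP in the gas phase. A single point on these structures comes to a 20.4 kcal/mol barrier in electronic energy above the separated molecules at M06-2X/def2-TZVP//B3LYP-D3(BJ)/def2-SVP in the gas phase. The next single point comes to a 16.6 kcal/mol barrier in electronic energy above the separated molecules at PBE0-D3(BJ)/def2-TZVP//B3LYP-D3(BJ)/def2-SVP in the gas phase.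

Now the whole step, from the two starting molecules to the ring product. The optimisation level gives a reaction energy of -30.5 kcal/mol in electronic energy between the separate, relaxed molecules of the two sides at B3LYP-D3(BJ)/def2-SVP in the gas phase. The first single point gives a reaction energy of -30.1 kcal/mol in electronic energy between the separate, relaxed molecules of the two sides at M06-2X/def2-TZVP//B3LYP-D3(BJ)/def2-SVP in the gas phase. The second one gives a reaction energy of -32.3 kcal/mol in electronic energy between the separate, relaxed molecules of the two sides at PBE0-D3(BJ)/def2-TZVP//B3LYP-D3(BJ)/def2-SVP in the gas phase.

Back to the barrier, with each single point set against the geometry's own level. In electronic energy in the gas phase, the change from B3LYP-D3(BJ)/def2-SVP to M06-2X/def2-TZVP//B3LYP-D3(BJ)/def2-SVP raises the barrier, counted from the separated molecules, by 8.8 kcal/mol. In electronic energy in the gas phase, the change from B3LYP-D3(BJ)/def2-SVP to PBE0-D3(BJ)/def2-TZVP//B3LYP-D3(BJ)/def2-SVP raises the barrier, counted from the separated molecules, by 5.0 kcal/mol.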